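`[CH3:6][OH:7].CC(C)(c1cccc(F)c1)[CH:9]=[O:8]`

Look first at what sits on the reacting atoms. C6 carries three hydrogens and the hydroxyl oxygen O7. C9 is an aldehyde carbon, double-bonded to O8 and joined to a carbon bearing two methyl groups and a fluorinated aryl ring. Here is the step as drawn: `[CH3:6][OH:7].CC(C)(c1cccc(F)c1)[CH:9]=[O:8]>>[CH2:6]=[O:7].CC(C)(c1cccc(F)c1)[CH2:9][OH:8]`. As drawn, from left to right, this step is an uncatalysed transfer of two hydrogens from an alcohol to a carbonyl group. What changes? H6-C9 and H7-O8 form while H6-C6 and O7-H7 break. The C6-O7 bond rises to a double bond, and C9-O8 drops to a single bond.

What should such a transfer cost? The forecaster reasoned that the strong carbon-hydrogen bond of methanol and a weakly electrophilic C9 would make it costly. It argued that two partial bonds to hydrogen at once would build up charge separation with little to stabilise it. And the energy balance? The forecaster thought that formaldehyde would be the less stabilised carbonyl, with no alkyl substituent to donate into its double bond. The step should therefore be mildly uphill.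

Now for the numbers. The level is ωB97M-V/def2-TZVP//B3LYP-D3(BJ)/def2-SVP in the gas phase and the energies are given in electronic energy, unless something else is named; a barrier is counted from the separated molecules. So how high is the saddle point? The calculation gives a barrier of 30.6 kcal/mol in electronic energy above the separated molecules at ωB97M-V/def2-TZVP//B3LYP-D3(BJ)/def2-SVP in the gas phase. The blind forecast of 40.0 kcal/mol for the barrier in electronic energy above the separated molecules at ωB97M-V/def2-TZVP//B3LYP-D3(BJ)/def2-SVP in the gas phase lies 9.4 kcal/mol over the calculated value.

Now walk through the kinds of energy. Zero-point energy brings you to a barrier of 28.4 kcal/mol in electronic energy with zero-point energy above the separated molecules at ωB97M-V/def2-TZVP//B3LYP-D3(BJ)/def2-SVP in the gas phase. Enthalpy gives a barrier of 27.2 kcal/mol in enthalpy above the separated molecules at ωB97M-V/def2-TZVP//B3LYP-D3(BJ)/def2-SVP in the gas phase. The free energy of activation is the difference in free energy between the saddle point and the separated starting molecules, the quantity that enters a rate expression. In its harmonic form you get a barrier of 40.7 kcal/mol in free energy (harmonic, 1 atm) above the separated molecules at ωB97M-V/def2-TZVP//B3LYP-D3(BJ)/def2-SVP in the gas phase. Grimme's treatment of the low modes gives a barrier of 41.0 kcal/mol in free energy (low modes after Grimme, 1 atm) above the separated molecules at ωB97M-V/def2-TZVP//B3LYP-D3(BJ)/def2-SVP in the gas phase. And the standard state? You then find a barrier of 38.8 kcal/mol in free energy (harmonic, 1 M) above the separated molecules at ωB97M-V/def2-TZVP//B3LYP-D3(BJ)/def2-SVP in the gas phase, and with Grimme's low modes a barrier of 39.1 kcal/mol in free energy (low modes after Grimme, 1 M) above the separated molecules at ωB97M-V/def2-TZVP//B3LYP-D3(BJ)/def2-SVP in the gas phase.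

Next, hold the geometries fixed and vary the method. With the saddle point and the minima on both sides kept as optimised at B3LYP-D3(BJ)/def2-SVP, the barrier in electronic energy above the separated molecules in the gas phase comes to 21.6 kcal/mol at B3LYP-D3(BJ)/def2-SVP, 30.1 kcal/mol at B3LYP/6-31G(d), 23.8 kcal/mol at PBE0-D3(BJ)/def2-TZVP, 25.4 kcal/mol at ωB97X-D/def2-SVP and 30.6 kcal/mol at ωB97M-V/def2-TZVP. Now take each against the level of the geometry. In electronic energy in the gas phase, the change from B3LYP-D3(BJ)/def2-SVP to PBE0-D3(BJ)/def2-TZVP//B3LYP-D3(BJ)/def2-SVP raises the barrier, counted from the separated molecules, by 2.2 kcal/mol. In electronic energy in the gas phase, the change from B3LYP-D3(BJ)/def2-SVP to ωB97X-D/def2-SVP//B3LYP-D3(BJ)/def2-SVP raises the barrier, counted from the separated molecules, by 3.8 kcal/mol. In electronic energy in the gas phase, the change from B3LYP-D3(BJ)/def2-SVP to B3LYP/6-31G(d)//B3LYP-D3(BJ)/def2-SVP raises the barrier, counted from the separated molecules, by 8.6 kcal/mol.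

What about a continuum around the molecules? Going from the gas phase to a conductor-like polarizable continuum model of toluene at B3LYP-D3(BJ)/def2-SVP, in electronic energy, raises the barrier, counted from the separated molecules, by 1.3 kcal/mol. Going from the gas phase to a conductor-like polarizable continuum model of acetonitrile at B3LYP-D3(BJ)/def2-SVP, in electronic energy, raises the barrier, counted from the separated molecules, by 2.1 kcal/mol. Going from the gas phase to the SMD (solvation model based on density) continuum model of toluene at B3LYP-D3(BJ)/def2-SVP, in electronic energy, moves the barrier, counted from the separated molecules, by 0.9 kcal/mol, which counts as about the same. Going from the gas phase to the SMD (solvation model based on density) continuum model of acetonitrile at B3LYP-D3(BJ)/def2-SVP, in electronic energy, raises the barrier, counted from the separated molecules, by 1.1 kcal/mol.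

Where does the step lead? The two sides show a reaction energy of 4.4 kcal/mol in electronic energy between the separate, relaxed molecules of the two sides at ωB97M-V/def2-TZVP//B3LYP-D3(BJ)/def2-SVP in the gas phase. The blind forecast of 5.0 kcal/mol for the reaction energy in electronic energy between the separate, relaxed molecules of the two sides at ωB97M-V/def2-TZVP//B3LYP-D3(BJ)/def2-SVP in the gas phase lies 0.6 kcal/mol over the calculated value and counts as a hit. The path shows a reaction energy of 7.5 kcal/mol in electronic energy between the minima at the two ends of the path at ωB97M-V/def2-TZVP//B3LYP-D3(BJ)/def2-SVP in the gas phase. It also shows a reaction energy of 8.1 kcal/mol in electronic energy between the minima at the two ends of the path at B3LYP-D3(BJ)/def2-SVP in the gas phase.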